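The forecaster's first thought on seeing `c12n(cc(n1)[N+]([O-])=O)C[C@@H](CO2)[N:3]([C@@H](C)c1ccc(cc1)OC(F)(F)F)CCC[CH2:2][Br:6]>>c1(OC(F)(F)F)ccc([C@H](C)[N+:3]2([C@H]3Cn4c(OC3)nc(c4)[N+](=O)[O-])[CH2:2]CCC2)cc1.[Br-:6]` was that a neutral molecule would develop separated charges. Read left to right, the step is a cyclisation in which an amine expels bromide from its own chain. N3-C2 forms and C2-Br6 breaks. The product holds a new five-membered ring. In the product N3 carries a formal positive charge, and bromide carries the negative one.

How high should the barrier be? The forecaster reasoned that charge separation would be costly in the gas phase since nothing there would ease the departing bromide. The five-membered closure should help, because the four-carbon tether should bring the two reacting atoms close at little cost. The forecaster argued that a fourth bond at the nitrogen would be costly between its two branched secondary carbons. The forecaster thought the aryl group and the nitro-bearing ring system would slightly reduce the nitrogen's nucleophilicity. The forecaster reasoned that nearby carbon-hydrogen contacts might trim the barrier a little.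

What should the transition state look like? A late transition state was expected, because the carbon-bromine bond would have to stretch a great deal before the new ammonium and the bromide attracted each other enough. The forecaster pictured a strongly stretched carbon-bromine bond and a fairly advanced nitrogen-carbon bond.

How high does the barrier lie, then? Both energies and geometries stem from a neural network potential, OrbMol v2. Values are gas-phase free energy (298 K and 1 atm, low modes after Grimme), counted from the starting minimum. For this ring closure the calculation arrives at a 34.3 kcal/mol barrier. The blind guess of 24.5 kcal/mol for the barrier lies 9.8 kcal/mol under the calculated value. The path was followed from a single initial conformer.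

How do reactant and product compare in energy? The calculation reports a reaction energy that comes to 10.2 kcal/mol between the minima at either end, the products staying together as an ion pair.

How far have the two bonds changed at the transition state? Bond orders are Wiberg values, taken from GFN2-xTB. The computed structure has a bond order of 0.36 for N3-C2 in the transition structure and a bond order of 0.52 for C2-Br6.

What of the bond to bromine? The reactant has C2-Br6 measuring 1.95 Å at the path's reactant end; set beside it is C2-Br6 at 2.56 Å in the transition structure. The forecast of 2.62 Å for C2-Br6 is 0.06 Å longer than the calculated value.

And the bond to nitrogen? The product shows N3-C2 at 1.53 Å at the end of the path, against N3-C2 at 1.97 Å in the transition structure. The forecast of 2.08 Å for N3-C2 is 0.11 Å longer than the calculated value. The potential approximates ωB97M-V in def2-TZVPD. The uphill reaction energy belongs to the gas phase. A polar solvent stabilises the ammonium and bromide ions, and there such a ring closure runs downhill.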